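`CC(C)(C)[CH:4]=[C:9]=O.CC(Cl)=[C:1]=[O:7]`

Question: which bonds between C4, C9, C1 and O7 have to be made, which lose order, and what barrier belongs to the step `CC(C)(C)[CH:4]=[C:9]=O.CC(Cl)=[C:1]=[O:7]>>C/C(Cl)=[C:1]1\[C@@H:4](C(C)(C)C)[C:9](=O)[O:7]1`?

The step drawn here, read from left to right, is a [2+2] cycloaddition of two ketenes to a 4-alkylidene beta-lactone (the diketene type).

The bonds to be made are C4-C1 and C9-O7. C4-C9 drops to a single bond, and C1-O7 drops to a single bond.

One ketene is `CC(C)(C)[CH:4]=[C:9]=O`. Its terminal carbon C4 bears a tert-butyl group and one hydrogen and is double-bonded to C9. C9, the central carbon of this ketene, also carries a double bond to an oxygen atom that has no label in the scheme. The other ketene is `CC(Cl)=[C:1]=[O:7]`. Its central carbon C1 is double-bonded to O7 and, on the other side, to a carbon that bears a methyl group and a chlorine atom. That substituted carbon has no bond on the list of changes. The reacting atoms are C4 and C9 of one molecule and C1 and O7 of the other. No atom leaves: the product holds every atom of both ketenes.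

In the product, C1, C4, C9 and O7 make up a four-membered ring, closed by the new bonds C4-C1 and C9-O7. C4 now bears C1, C9, the tert-butyl group and the hydrogen, and it is a stereocentre as drawn. C9 bears O7, C4 and its carbonyl oxygen. C1 bears O7, C4 and the exocyclic double bond to the carbon with the methyl group and the chlorine atom, and that double bond has a defined geometry as drawn. O7 is now a ring oxygen.

Barriers from the separated molecules, in electronic energy, in the gas phase, on geometries optimised at B3LYP-D3(BJ)/def2-SVP.

This step's barrier is 25.7 kcal/mol at B3LYP/def2-SVP and 18.5 kcal/mol at B3LYP-D3(BJ)/def2-SVP: it moves by -7.2 kcal/mol.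

That move has a median of -6.1 kcal/mol in its class (266 steps computed alike) and runs from -7.6 kcal/mol to -4.8 kcal/mol in eight of ten: this step lies inside that span.

A next step of this class computed alike: its barrier at B3LYP/def2-SVP plus the class's median, give or take 1.5 kcal/mol, is what to expect at B3LYP-D3(BJ)/def2-SVP: it held in eight of ten or more of these steps.

This step's own sum, 19.6 kcal/mol, misses its barrier at B3LYP-D3(BJ)/def2-SVP by 1.1 kcal/mol: within the allowance.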